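Which bonds have to be made and broken in `Cc1cc[c:6](-[c:9]2[n:1][o:5][c:3](=O)[o:8]2)o1>>Cc1cc[c:6]([N:1]=[C:9]=[O:8])o1.O=[C:3]=[O:5]`?

As drawn, from left to right, this step is a loss of carbon dioxide from a dioxazolone to an isocyanate (the Lossen type).

One bond forms, C6-N1, and three break: C6-C9, N1-O5 and C3-O8. C9-O8 rises to a double bond, and O5-C3 rises to a double bond as well.

What stands on the left side? It is one molecule, `Cc1ccc(-c2noc(=O)o2)o1`: a furan ring with a methyl group on one of the two carbons beside its ring oxygen and a dioxazolone ring on the other. The dioxazolone ring has five atoms.

How are the labelled atoms joined there? The ring runs C9, N1, O5, C3, O8 and back to C9. C6 is the furan carbon that carries C9; it is also bonded to the furan oxygen and to a furan carbon bearing hydrogen. C3 carries a carbonyl oxygen outside the ring.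

What stands on the right side? There are two molecules. In the isocyanate `Cc1cc[c:6]([N:1]=[C:9]=[O:8])o1`, the furan carbon C6 carries N1, N1 is double-bonded to C9, and C9 is double-bonded to O8. The other product, `O=[C:3]=[O:5]`, consists of C3 with O5 and the former carbonyl oxygen, each joined to C3 by a double bond.

A reaction energy is the difference between the separate, relaxed molecules of the two sides; the comparison is of electronic energies in the gas phase; the two levels differ in how the energy is computed, not in the structures: the geometries are those of B3LYP-D3(BJ)/def2-SVP.

The reaction energy of this step is -42.1 kcal/mol at B3LYP-D3(BJ)/def2-SVP, -39.3 kcal/mol at ωB97M-V/def2-TZVP, a shift of +2.8 kcal/mol.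

For this class (256 counted steps), shifts run from +2.8 kcal/mol to +3.5 kcal/mol in eight cases of ten, with a median of +3.1 kcal/mol; among those counted, this step lies at the lower end of that span.

For a further step in this class, its reaction energy at B3LYP-D3(BJ)/def2-SVP plus 3.1 kcal/mol stands for the one at ωB97M-V/def2-TZVP, with a margin of 0.4 kcal/mol, that span's farthest reach from its median; such a margin covers the move from one level to the other and says nothing of the error left at the second.

For this step the rule yields -42.1 kcal/mol plus 3.1 kcal/mol, that is -39.0 kcal/mol, against -39.3 kcal/mol at ωB97M-V/def2-TZVP; the two values lie 0.3 kcal/mol apart, inside the margin.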